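Start with the bonds, and read them off the reaction as drawn: `CO[C:9](C)=[C:5]=O.FC(F)(F)c1cccc([CH:7]=[O:3])c1>>CO[C@:9]1(C)[C:5](=O)[O:3][C@H:7]1c1cccc(C(F)(F)F)c1`. C9-C7 forms, and C5-O3 forms, so you are looking at two new bonds. C9-C5 drops to a single bond, and C7-O3 drops to a single bond. What stays in place? C9 keeps its methoxy group and its methyl group, C5 keeps its own oxygen, and C7 keeps its hydrogen and the benzene ring with the trifluoromethyl group. Follow the new connections round and you get from C9 to C5, on to O3, on to C7 and back to C9. The product carries a four-membered ring.

The step drawn here, read from left to right, is a [2+2] cycloaddition of a ketene with a carbonyl compound to a beta-lactone.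

Now the questions you should put to this step. How high is its barrier? From which starting point do you count it? What becomes of the number when you keep the structures and change the method? And what becomes of it when you surround the molecules with a continuum?

You need a ground rule for any number: unless something else is named, an energy here is an electronic energy at ωB97M-V/def2-TZVP on geometries from B3LYP-D3(BJ)/def2-SVP in the gas phase, and a barrier is counted from the separated molecules. So how high is the barrier? The calculation finds a barrier in electronic energy above the separated molecules at ωB97M-V/def2-TZVP//B3LYP-D3(BJ)/def2-SVP in the gas phase that comes to 14.9 kcal/mol.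

A barrier is a difference between two energies, and the saddle point supplies only one of them. What supplies the other? With two partners you have a choice of starting point. The two molecules can stay apart, or they can meet as a pair. Now take that pair as the zero. The same saddle point now has a barrier in electronic energy above the complex of the two partners at ωB97M-V/def2-TZVP//B3LYP-D3(BJ)/def2-SVP in the gas phase that comes to 21.8 kcal/mol. How far apart do the two starting points lie? Counted from the complex of the two partners the barrier in electronic energy at B3LYP-D3(BJ)/def2-SVP in the gas phase is 9.7 kcal/mol higher than counted from the separated molecules. Keep basis-set superposition in mind: with a double-zeta basis, partners that sit close use each other's basis functions, so the complex and the saddle point both come out a few kcal/mol too low relative to the separated molecules.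

Next, hold the structures still and vary only the method. Keeping the structures of the saddle point and of the minima on both sides as B3LYP-D3(BJ)/def2-SVP gave them, the barrier in electronic energy above the separated molecules in the gas phase is 8.6 kcal/mol at B3LYP-D3(BJ)/def2-SVP, 7.7 kcal/mol at B3LYP-D3(BJ)/6-31G(d), 10.2 kcal/mol at PBE0-D3(BJ)/def2-TZVP, 15.9 kcal/mol at ωB97X-D/6-311+G(d,p) and 14.9 kcal/mol at ωB97M-V/def2-TZVP. What does each change come to, one at a time? Set against B3LYP-D3(BJ)/def2-SVP, B3LYP-D3(BJ)/6-31G(d)//B3LYP-D3(BJ)/def2-SVP moves the barrier, counted from the separated molecules, by 0.9 kcal/mol, which counts as about the same, both in electronic energy in the gas phase. Next, set against B3LYP-D3(BJ)/def2-SVP, PBE0-D3(BJ)/def2-TZVP//B3LYP-D3(BJ)/def2-SVP raises the barrier, counted from the separated molecules, by 1.6 kcal/mol, both in electronic energy in the gas phase. And for the third method, set against B3LYP-D3(BJ)/def2-SVP, ωB97X-D/6-311+G(d,p)//B3LYP-D3(BJ)/def2-SVP raises the barrier, counted from the separated molecules, by 7.3 kcal/mol, both in electronic energy in the gas phase.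

Finally, put a continuum around the molecules: what happens to the barrier? You have two solvents here, each treated with two models. Going from the gas phase to a conductor-like polarizable continuum model of acetonitrile at B3LYP-D3(BJ)/def2-SVP, in electronic energy, moves the barrier, counted from the separated molecules, by 0.8 kcal/mol, which counts as about the same. With the second model, going from the gas phase to the SMD (solvation model based on density) continuum model of acetonitrile at B3LYP-D3(BJ)/def2-SVP, in electronic energy, moves the barrier, counted from the separated molecules, by 0.8 kcal/mol, which counts as about the same. Then comes the other solvent: going from the gas phase to a conductor-like polarizable continuum model of toluene at B3LYP-D3(BJ)/def2-SVP, in electronic energy, moves the barrier, counted from the separated molecules, by 0.5 kcal/mol, which counts as about the same. With its second model, going from the gas phase to the SMD (solvation model based on density) continuum model of toluene at B3LYP-D3(BJ)/def2-SVP, in electronic energy, raises the barrier, counted from the separated molecules, by 1.1 kcal/mol.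

Where does the step lead? The path ends at the ring `CO[C@]1(C)C(=O)O[C@H]1c1cccc(C(F)(F)F)c1`, with a reaction energy in electronic energy between the minima at the two ends of the path at ωB97M-V/def2-TZVP//B3LYP-D3(BJ)/def2-SVP in the gas phase that comes to -35.3 kcal/mol. The same two ends of the path also carry a reaction energy in electronic energy between the minima at the two ends of the path at B3LYP-D3(BJ)/def2-SVP in the gas phase that comes to -29.8 kcal/mol.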